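Four atoms react in `[H]/N=[C:6](/[O:7][C:2](C)=O)[C:3](N)=O>>C[C:2](=O)[C:3](N)=O.N=[C:6]=[O:7]`: C2, the carbonyl carbon of an acetyl group; C3, the carbonyl carbon of a primary amide; C6, an imine carbon with one hydrogen on its nitrogen; and O7, the oxygen that links C2 to C6.

The bonds that change in this step: a carbon-carbon bond forms, a carbon-carbon bond breaks, a carbon-oxygen bond breaks and a carbon-oxygen single bond becomes a double bond; the members of its class, steps that start from one molecule, drawn from two public data sets and recomputed here, share this pattern.

For the class it counts which bonds change and which of them share an atom, nothing else in the molecule; no member has more than 10 non-hydrogen atoms.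

Which bonds are lost? C6-C3 breaks, and the amide carbon parts from the imine carbon. C2-O7 breaks, and the acetyl carbon parts from the linking oxygen.

What replaces them? C2-C3 forms, a new bond between the acetyl carbon and the amide carbon. C6-O7 rises to a double bond.

What stands on the right of the arrow? Two molecules. One is an amide whose carbon C3 now bears the ketone carbon C2, with its methyl group and carbonyl oxygen. The other is a molecule of three heavy atoms, in which C6 bears two double bonds, one to nitrogen and one to O7, and nothing else.

How are the reacting atoms arranged at the saddle point? C2, C3, C6 and O7 form a ring of four atoms.

Measured from the minimum at the reactant end of the path, the two barriers share one level, B3LYP-D3(BJ)/def2-SVP in the gas phase, which also gave geometries and harmonic frequencies; in this class one molecule passes through the saddle point.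

Vibrations keep half a quantum each even at absolute zero: the zero-point energy; its change on the way to the saddle point goes into the barrier.

This step's barrier is 66.0 kcal/mol in electronic energy and 62.8 kcal/mol with zero-point energy: a correction of -3.2 kcal/mol.

-3.2 kcal/mol is the median correction over 101 of the class's steps, and -4.4 kcal/mol to -2.2 kcal/mol holds four in five of them; the step told here lies inside that range.

The rule to carry over: electronic barrier less 3.2 kcal/mol gives the barrier with zero-point energy, within 1.2 kcal/mol for at least four in five counted steps.

On this step the rule predicts 62.8 kcal/mol, the calculation finds 62.8 kcal/mol, 0.0 kcal/mol away, inside the margin.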